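What did the forecaster have to go on? It saw the two drawn structures, the reactant `C[CH2:6][NH:8][C+:7]=C[O-]` and the product `C[C@H:6]1[NH:8][C@H:7]1C=O`, together with the bonds that change, the level and the medium. It saw no number of the calculation.

What do the drawings alone say? In the reactant, C6 carries H6 and a methyl group and is bonded to N8. N8 is bonded in turn to C7, which is drawn with a positive formal charge and a double bond to the carbon that bears the negatively charged oxygen. In the product, C6, N8 and C7 make a three-membered ring, the former H6 sits on C7, and the oxygen belongs to an aldehyde group. So C6-H6 breaks, C7-H6 forms and C6-C7 forms.

How did the forecaster think about the barrier? The forecaster pictured the reactant as a singlet carbene at C7, steadied from both sides by the nitrogen and by the carbonyl-like arm. It reasoned that undoing this stabilisation would cost energy, and that the tight arrangement needed for C7 to reach C6 would add to the cost. The forecaster judged that the nitrogen next to C6 should make H6 easier to hand over, and that a closed-shell product should help as well. It weighed these against each other to reach its guessed barrier.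

What geometry did it expect? The forecaster reasoned that the empty orbital on C7 would engage the C6-H6 bond before anything else. It expected H6 to bridge the two carbons, with the new bond to C7 about half made. The forecaster thought that the closure of C6-C7 would come behind the hydrogen transfer, so that this distance should still be long. Weighing the two, it expected a central transition state.

What does the saddle point look like? The calculation gives 1.18 Å for C6-H6 and 1.55 Å for C7-H6 and 1.83 Å for C6-C7 at the transition state, with a single imaginary frequency of 507i cm-1. For reference, the product has a C7-H6 distance of 1.09 Å in the product as the data set optimised it and a C6-C7 distance of 1.49 Å.

How far have the bonds changed there? Here the bond orders are of Wiberg's kind, in the IAO basis and the charges are IAO charges, at B3LYP-D3(BJ)/def2-SVP on the data set's geometries. The calculation finds a C6-H6 bond order of 0.66 at the transition state, and the bond order of C7-H6 at the transition state, 0.20, is smaller than that of C6-C7, 0.37. By these bond orders, the guess that the closure of C6-C7 would come behind the hydrogen transfer does not hold. Over the set of changing bonds, the three forming and breaking bonds have made 29% of their change in bond order on average at the transition state.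

How high is the climb? In what comes next, energies are given in enthalpy at ωB97X-D3/def2-TZVP in the gas phase, unless something else is named, and a barrier is counted from the reactant as the data set optimised it. The energies at ωB97X-D3/def2-TZVP are those of the data set of Grambow, Pattanaik and Green; the set checked that the motion of the imaginary mode fits the bonds that change and reports no path followed down from the saddle point; bond orders, charges and any energy named at B3LYP-D3(BJ)/def2-SVP are ours, on the data set's geometries. The data set lists this step in the opposite direction: the side told here as the reactant is the one that it lists as the product, and the barrier told here is counted from the data set's own energies of the saddle point and of that side. The calculation gives a 42.2 kcal/mol barrier in enthalpy at ωB97X-D3/def2-TZVP in the gas phase (above the reactant as the data set optimised it). Between the two sides it gives a -23.1 kcal/mol reaction energy in enthalpy at ωB97X-D3/def2-TZVP in the gas phase (between the two sides as the data set optimised them). The way back has a reverse barrier of 65.3 kcal/mol in enthalpy at ωB97X-D3/def2-TZVP in the gas phase (above the product as the data set optimised it).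

What became of each item? On the barrier: the blind forecast of 22.0 kcal/mol for the barrier in enthalpy at ωB97X-D3/def2-TZVP in the gas phase (above the reactant as the data set optimised it) was 20.2 kcal/mol too low. On the new bond to hydrogen: the blind forecast of 1.35 Å for C7-H6 at the transition state was 0.20 Å too short. On the ring-closing bond: the forecast of 2.15 Å for C6-C7 was 0.32 Å too long. On the position of the saddle point: the blind forecast that the transition state would be central does not hold: the transition state is early.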